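How far along its path does the saddle point of this azide's step lie, and does the step go with the others of its kind?

Let us begin at the reactant end of the path, where every bond still stands as drawn in the azide `CCOC(=O)/C=C\CN=[N+]=[N-]`. Labelled at its reacting atoms, the step runs from left to right as `CCOC(=O)/[CH:4]=[CH:7]\[CH2:2][N:1]=[N+:9]=[N-:5]>>CCOC(=O)[C@@H:4]([CH:7]=[CH2:2])[N:5]=[N+:9]=[N-:1]`. As drawn, from left to right, this step is a [3,3]-sigmatropic shift of an allylic azide (Winstein rearrangement).

Take the reactant atom by atom, walking along the chain from the ester end. An ethyl ester group sits on C4. C4 also carries one hydrogen and is joined by a double bond to C7, which carries one hydrogen as well. That double bond is drawn cis, with the ester carbon and C2 on the same side of it. C2 is a methylene carbon, joined by single bonds to C7 and to N1. From N1 the azide group runs on through N9 to N5: a chain of three nitrogens, with a formal plus charge on the central N9 and a formal minus charge on the terminal N5. The reacting atoms therefore run C4, C7, C2, N1, N9, N5, and the two ends of that sequence, C4 and N5, are the atoms that meet.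

Now read across the arrow. The N5-C4 bond forms, and the N1-C2 bond breaks. The C2-C7 bond rises to a double bond, and the C7-C4 bond drops to a single bond. In the product `[CH2:2]=[CH:7][C@@H:4]([N:5]=[N+:9]=[N-:1])C(=O)OCC`, C4 carries four different groups: the ester group, one hydrogen, the azide group through N5, and a vinyl group made up of C7 and C2. C4 is drawn as a stereocentre with one configuration, and C2 is now the terminal methylene of the vinyl group. The azide chain holds the same three nitrogens in the reverse sense: N5 is bonded to carbon, N9 stays central with its formal plus charge, and N1 is the terminal atom with the formal minus charge. The ethyl ester group stands on C4 at both ends of the path, and C4 is the carbon that receives the azide group.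

How far a bond has come means the share that it has made of its change in Wiberg bond order between the path's two ends; energies are electronic, at B3LYP-D3(BJ)/def2-SVP, in the gas phase, counted from the minimum at the reactant end of the path. 26.7 kcal/mol is the barrier, +4.9 kcal/mol the reaction energy. At the saddle point N5-C4 measures 2.07 Å (bond order 0.37) and N1-C2 measures 2.15 Å (bond order 0.33). There the two forming and breaking bonds have come 53% of their way on the mean; in its class, 55 steps computed alike, the median is 52% and eight of ten lie between 50% and 54%: this step lies at the upper edge of that span, within a point of its end. Up to a reaction energy of +3.5 kcal/mol, their median, these steps make up the less uphill half, with saddle points at a median of 50%; the other half at 54%: in this class the bonds have come less far at the saddle points of the less uphill steps; this step is of the more uphill half. Its class beside two others computed alike, in the order of their median reaction energies; each gives that median and the median of how far the bonds have come at the saddle points: a Diels-Alder reaction with an alkyne as the dienophile, 78 steps: -54.9 kcal/mol, 29%; a 1,3-dipolar cycloaddition of a nitrone to a thiocarbonyl group, 32 steps: -15.2 kcal/mol, 34%; this step's class, 55 steps: +3.5 kcal/mol, 52%. Over the steps of this step's class the bond in N5-C4's place is the further along at the saddle point in 0 of every 100, the one in N1-C2's place in 93; in 7 the two are level or no call can be made; in this step N1-C2 is the further along. On a next step of this step's class allow for 2 points to either side of the class's median: eight of ten or more of its steps lie within that; less far the less uphill that next step is.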